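What barrier does the step `CCCc1ccc(/[N:2]=[CH:1]/[C:8](C)=[N+:6]=[N-:7])cc1>>CCCc1ccc(-[n:2]2[cH:1][c:8](C)[n:6][n:7]2)cc1` face, and what does its transition state look like?

Seeing these structures, the forecaster thought that the imine and the diazo group would already hold the six electrons that the closure needs. The step drawn here, read from left to right, is a ring closure of an alpha-diazoimine to a 1,2,3-triazole.

The drawn atoms are these. N2 carries the para-propylphenyl ring and is double-bonded to C1. C1 is joined to C8, and C8 carries the methyl group and the diazo group, with N6 bound to C8 and N7 at the terminus. The product `CCCc1ccc(-[n:2]2[cH:1][c:8](C)[n:6][n:7]2)cc1` holds a five-membered ring with three nitrogen atoms in a row. The one new bond is N2-N7. In the drawn product N2-C1 and C8-N6 drop to single bonds and C1-C8 gains double-bond character.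

The forecaster judged that the imine as drawn would have the lone pair of N2 on the side facing C8. The forecaster reasoned that a rotation about C1-C8 would be needed to bring N7 within reach of N2. It reasoned that forming an aromatic ring would release considerable energy, and it concluded that the transition state should be early. The forecaster expected N2-N7 to be still long at that point. The aryl group on N2 should raise the barrier a little, since it would draw the lone pair of N2 partly into its ring. The forecaster reasoned that this effect would stay small, because that lone pair would couple only weakly to the ring. The cost of aligning the two termini should add to the barrier as well. From these costs the forecaster inferred a figure for the barrier.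

Turning to the calculation, the path runs in one stage. N2-N7 is the bond to measure, and the closed ring has an N2-N7 distance of 1.35 Å at the product end of the path. In the saddle-point geometry the calculation finds an N2-N7 distance of 2.31 Å at the transition state. The forecast of 2.15 Å for N2-N7 came out 0.16 Å too short.

Next come the bonds in that geometry. Bond orders are Wiberg bond orders in the IAO basis and charges are IAO charges, at B3LYP-D3(BJ)/def2-SVP. The optimised structure has N2-N7 with a bond order of 0.29 at the transition state, C1-C8 with a bond order of 1.22 and N2-C1 with a bond order of 1.64. The diazo unit has N6-N7 with a bond order of 2.23. N2-N7 has covered 19% of the way to its product bond order. Now the place of the transition state on the path. The blind forecast that the transition state would be early holds: the transition state is early.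

Last comes the energy. The level is ωB97M-V/def2-TZVP//B3LYP-D3(BJ)/def2-SVP in the gas phase and the energies are given in electronic energy, unless something else is named; a barrier is counted from the minimum at the reactant end of the path. For the whole step the calculation gives a reaction energy in electronic energy between the minima at the two ends of the path at ωB97M-V/def2-TZVP//B3LYP-D3(BJ)/def2-SVP in the gas phase that comes to -26.7 kcal/mol. The computed climb to the transition state is a barrier in electronic energy above the minimum at the reactant end of the path at ωB97M-V/def2-TZVP//B3LYP-D3(BJ)/def2-SVP in the gas phase that comes to 8.8 kcal/mol. The blind forecast of 15.0 kcal/mol for the barrier in electronic energy above the minimum at the reactant end of the path at ωB97M-V/def2-TZVP//B3LYP-D3(BJ)/def2-SVP in the gas phase came out 6.2 kcal/mol too high.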